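`Cc1cc(Oc2ccccc2)c[c:9]([N:8]=[N+:2]=[N-:6])[n:5]1`

Notes on this closure, structures first. The molecule has a six-membered ring with one nitrogen in it, and a phenyl ring hangs off that ring through an oxygen. C9 is a ring carbon and carries the azide group through N8. N5 is the ring nitrogen bonded to C9. The other ring carbon bonded to N5 bears the methyl group, and the phenoxy group stands on the ring carbon opposite N5. So the end of the azide chain and the ring nitrogen sit on neighbouring positions of the same ring.

Written out, the step is `Cc1cc(Oc2ccccc2)c[c:9]([N:8]=[N+:2]=[N-:6])[n:5]1>>Cc1cc(Oc2ccccc2)c[c:9]2[n:8][n:2][n:6][n:5]12`.

As drawn, from left to right, this step is an azide-tetrazole ring closure.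

The drawing has one new bond: N5-N6 forms, joining the end nitrogen of the azide to the ring nitrogen. The product carries a five-membered ring fused onto the six-membered one.

What would a forecast from the drawing alone look like? The forecaster reasoned that the climb would come mainly from bending the linear azide group. It thought the new ring would pay back part of that cost. The forecaster argued that the methyl group and the phenoxy group would both raise the lone pair energy at N5. That should lower the barrier a bit relative to an unsubstituted case, and it should favour the closed form too. The forecaster expected the fused product to lie below the open azide.

Before any energy, one line on the convention: the setting, unless another is named: electronic energy, ωB97M-V/def2-TZVP//B3LYP-D3(BJ)/def2-SVP, the gas phase, with a barrier measured from the reactant at its lowest located minimum.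

How high is the climb, then? Closing N5-N6 costs a 19.2 kcal/mol barrier at ωB97M-V/def2-TZVP//B3LYP-D3(BJ)/def2-SVP in the gas phase, in electronic energy, above the reactant at its lowest located minimum.

The blind forecast of 21.0 kcal/mol for the barrier in electronic energy above the reactant at its lowest located minimum at ωB97M-V/def2-TZVP//B3LYP-D3(BJ)/def2-SVP in the gas phase proved 1.8 kcal/mol too high, which counts as a hit.

Where does the count start? The path has its own minimum on the reactant side, and that is a starting point in its own right. Counting from there gives a 19.2 kcal/mol barrier at ωB97M-V/def2-TZVP//B3LYP-D3(BJ)/def2-SVP in the gas phase, in electronic energy, above the minimum at the reactant end of the path.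

The level of theory comes next, and the structures stay as they are.

One set of structures, the saddle point and the minima on both sides as optimised at B3LYP-D3(BJ)/def2-SVP, gives a barrier in electronic energy above the reactant at its lowest located minimum in the gas phase of 19.5 kcal/mol at B3LYP-D3(BJ)/def2-SVP, 17.7 kcal/mol at B3LYP/6-31G(d), 21.7 kcal/mol at M06-2X/6-311+G(d,p), 20.0 kcal/mol at ωB97X-D/6-311+G(d,p) and 19.2 kcal/mol at ωB97M-V/def2-TZVP.

Now shift by shift, with the level of the geometries as the reference. Going from B3LYP-D3(BJ)/def2-SVP to B3LYP/6-31G(d)//B3LYP-D3(BJ)/def2-SVP, in electronic energy in the gas phase, lowers the barrier, counted from the reactant at its lowest located minimum, by 1.8 kcal/mol.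

The next functional on the list is a separate case: going from B3LYP-D3(BJ)/def2-SVP to M06-2X/6-311+G(d,p)//B3LYP-D3(BJ)/def2-SVP, in electronic energy in the gas phase, raises the barrier, counted from the reactant at its lowest located minimum, by 2.2 kcal/mol.

The third shift completes the set: going from B3LYP-D3(BJ)/def2-SVP to ωB97X-D/6-311+G(d,p)//B3LYP-D3(BJ)/def2-SVP, in electronic energy in the gas phase, moves the barrier, counted from the reactant at its lowest located minimum, by 0.5 kcal/mol: the two values count as about the same.

Last question: where does the step lead?

The closure has a -5.6 kcal/mol reaction energy at ωB97M-V/def2-TZVP//B3LYP-D3(BJ)/def2-SVP in the gas phase, in electronic energy, between the minima at the two ends of the path.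

The step also has a -5.6 kcal/mol reaction energy at ωB97M-V/def2-TZVP//B3LYP-D3(BJ)/def2-SVP in the gas phase, in electronic energy, between the reactant and the product, each at its lowest located minimum.

The geometry level gives a -0.2 kcal/mol reaction energy at B3LYP-D3(BJ)/def2-SVP in the gas phase, in electronic energy, between the minima at the two ends of the path.

On where the step ends up, the blind forecast of -6.0 kcal/mol for the reaction energy in electronic energy between the reactant and the product, each at its lowest located minimum at ωB97M-V/def2-TZVP//B3LYP-D3(BJ)/def2-SVP in the gas phase proved 0.4 kcal/mol too low, which counts as a hit.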